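Which bonds change, and between which named atoms, in the step `[BH3-:1][NH3+:3].CC[C:4](C(F)(F)F)=[O:6]>>[BH2:1][NH2:3].CC[C@@H:4](C(F)(F)F)[OH:6]`?

In the ketone `CC[C:4](=[O:6])C(F)(F)F`, the carbonyl carbon C4 carries an ethyl group and a trifluoromethyl group, and its double bond runs to O6; in `[BH3-:1][NH3+:3]`, boron B1 carries three hydrogens, H1 among them, and nitrogen N3 carries three hydrogens, H3 among them, with B1 and N3 bonded to each other. As drawn, from left to right, this step is a transfer of two hydrogens from an amine borane to a carbonyl group.

B1 bears a formal negative charge and N3 a formal positive charge in this reactant. H1 passes from B1 to C4: B1-H1 breaks and H1-C4 forms. H3 passes from N3 to O6: H3-N3 breaks and H3-O6 forms. C4-O6 drops to a single bond, and O6 is then the oxygen of the hydroxyl group in the alcohol `CC[C@H:4]([OH:6])C(F)(F)F`. C4 there carries four different groups, the ethyl group, the trifluoromethyl group, the former H1 and O6, and it is drawn with a defined configuration. The other product, `[BH2:1][NH2:3]`, is drawn with two hydrogens on B1, two on N3 and no formal charge on either atom.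

Barriers are told in electronic energy, at B3LYP-D3(BJ)/def2-SVP; each barrier stands above the separated molecules; a solvent model enters by single points alone, on the geometries optimised in the gas phase. From a conductor-like polarizable continuum model of acetonitrile to the SMD (solvation model based on density) continuum model of acetonitrile this step's barrier goes from 2.8 kcal/mol to 4.4 kcal/mol, and the shift is +1.6 kcal/mol. With 292 steps of this class counted, eight of ten shifts lie from +1.1 kcal/mol to +1.6 kcal/mol, around a median of +1.4 kcal/mol; this step belongs to those counted and lies at the upper edge of that span. When a further step of the class is taken up, the barrier in the SMD model of acetonitrile is estimated as the one in the conductor-like model of acetonitrile plus 1.4 kcal/mol; the margin that goes with the estimate is 0.3 kcal/mol, the span's greatest distance from the median; no error of a continuum model is in that margin, only the spread of the shift. Taking this step as the case, 2.8 kcal/mol plus 1.4 kcal/mol is 4.2 kcal/mol, while the SMD model of acetonitrile gives 4.4 kcal/mol, a distance of 0.2 kcal/mol, inside the margin; without the 1.4 kcal/mol of the rule the gap is 1.6 kcal/mol.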